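Let us put both partners on the board and read off what sits where. The first is `C[CH:1]=[N+:7]=[N-:3]`. Its carbon C1 carries a methyl group and one hydrogen, and it is joined to the central nitrogen N7, which is drawn with a positive charge. Beyond N7 stands the terminal nitrogen N3, drawn with a negative charge. The second partner is `CC[C:9](C)=[CH2:2]`. Here C2 is a plain methylene end, while C9 bears a methyl group and an ethyl group and has no hydrogen of its own.

The product is `CC[C@@:9]1(C)[N:3]=[N:7][C@@H:1](C)[CH2:2]1`, a ring of five atoms as drawn. To get there, C1-C2 forms and N3-C9 forms. C1-N7 drops to a single bond, and C2-C9 drops to a single bond as well. In the product C9 is a carbon with four non-hydrogen neighbours, and C1 keeps its methyl group and its hydrogen. At the saddle point the reacting atoms C1, N7, N3, C9 and C2 form a ring of five atoms.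

What do we want to know? How many stages does the path have? Where along the bond changes does the transition state lie? How high is the climb? And where do the two new bonds stand at chosen points on the way?

Two conventions go on the board, so that we all read the numbers alike. For the bonds, by bond order is meant the Wiberg bond order in the IAO basis. For the energies, energies are given in electronic energy at B3LYP-D3(BJ)/def2-SVP in the gas phase, unless something else is named, and a barrier is counted from the complex of the two partners.

On the number of stages, the path has a single stage.

Now we walk along from the reactant end and stop on the way up the hill, with our eyes on the two gaps between the partners, the one from C1 to the methylene end and the one from N3 to the substituted carbon. In the calculation, 26% into the stretch of the path in which the bonds change, the electronic energy at B3LYP-D3(BJ)/def2-SVP in the gas phase stands at 15.2 kcal/mol above the complex of the two partners; C1-C2 is 2.38 Å long (bond order 0.21), N3-C9 is 2.41 Å long (0.16).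

Next we ask for the top of the hill. As for its place, the transition state comes at 35% of the stretch of the path in which the bonds change, and judged by how far the bond changes have come, the transition state is early. For the height, the path's own level yields a barrier in electronic energy above the complex of the two partners at B3LYP-D3(BJ)/def2-SVP in the gas phase that comes to 16.4 kcal/mol. A single-point energy on the same geometry returns a barrier in electronic energy above the complex of the two partners at ωB97M-V/def2-TZVP//B3LYP-D3(BJ)/def2-SVP in the gas phase that comes to 18.6 kcal/mol.

Beyond the top we ask where each new bond passes its midpoint. According to the computed bond orders, C1-C2 is half changed at 45% of the stretch of the path in which the bonds change, and N3-C9 is half changed at 52% of that stretch.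

What remains is the product end. There we look at the ring once more, at the same two contacts, and at where the energy stands against our zero. Close to the end of the walk, 99% into the stretch of the path in which the bonds change, the electronic energy at B3LYP-D3(BJ)/def2-SVP in the gas phase stands at 24.7 kcal/mol below the complex of the two partners; C1-C2 is 1.57 Å long (bond order 0.97), N3-C9 is 1.66 Å long (0.86).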